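The oxazol-2-yl member, as drawn: `C1CC1[NH2+:5][BH3-:9].C[C:1](c1ncco1)=[O:7]>>C1CC1[NH:5][BH2:9].C[C@@H:1](c1ncco1)[OH:7]`

The difluoromethyl member, as drawn: `C1CC1[NH2+:5][BH3-:9].C[C:1](C(F)F)=[O:7]>>C1CC1[NH:5][BH2:9].C[C@@H:1](C(F)F)[OH:7]`

One class holds both reactions shown: taken from left to right as drawn, either one is a transfer of two hydrogens from an amine borane to a carbonyl group.

Same in both: the left-hand side holds the amine borane `C1CC1[NH2+:5][BH3-:9]`, with a three-membered carbon ring on N5, and the right-hand side holds `C1CC1[NH:5][BH2:9]`. The partner on the left-hand side is a methyl ketone, `CC(=O)c1ncco1` in the oxazol-2-yl member and `CC(=O)C(F)F` in the difluoromethyl member. On the right-hand side it is a secondary alcohol, `C[C@H](O)c1ncco1` and `C[C@H](O)C(F)F` respectively.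

Bond changes, identical in both members: H5-O7 and H9-C1 are new on the right-hand side, and H5-N5 and B9-H9 are gone. C1-O7 drops to a single bond. N5 carries a plus and B9 a minus formal charge on the left-hand side; neither carries one on the right-hand side.

The one changed group is on C1: a five-membered oxazol-2-yl ring, bonded through the ring carbon between its oxygen and nitrogen, or a difluoromethyl group. On both sides it sits directly on C1, an atom whose bonds change, and O7 is the next atom along from it through C1. N5 and B9 stand in the other molecule on both sides.

Lower means further towards the negative; at 1.0 kcal/mol or less apart, two reaction energies are too close to call; reactants and products keep their gas-phase structures, and the solvent model is applied to these in a single-point calculation; the level B3LYP-D3(BJ)/def2-SVP and electronic energy are common to the four reaction energies; both reaction energies are defined alike: the difference between the separate, relaxed molecules of the two sides, with the left-hand side subtracted.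

In the gas phase, -18.8 kcal/mol is computed as the reaction energy of the oxazol-2-yl member, -24.7 kcal/mol as that of the difluoromethyl member; the two differ by 5.9 kcal/mol, with the difluoromethyl member the lower.

In a conductor-like polarizable continuum model of toluene the reaction energy of the oxazol-2-yl member is -13.7 kcal/mol and that of the difluoromethyl member -20.7 kcal/mol; the two differ by 7.0 kcal/mol, with the difluoromethyl member the lower.

The difference, the difluoromethyl member's reaction energy less the oxazol-2-yl member's, is itself a reaction energy: that of a formal exchange, the difluoromethyl member's reaction run forwards and the oxazol-2-yl member's run backwards.

The oxazol-2-yl member's reaction energy shifts by +5.1 kcal/mol between the gas phase and the conductor-like model of toluene; the difluoromethyl member's shifts by +4.0 kcal/mol; that takes the difference from -5.9 kcal/mol to -7.0 kcal/mol: a change of 1.1 kcal/mol.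

For this class the count runs over 271 pairs, which draw on 249 reactions: this change of medium shifts a reaction energy by 5.8 kcal/mol and the difference within a pair by 0.4 kcal/mol, median sizes; in eight pairs out of ten the difference changes by at most 0.7 kcal/mol; a lower member can be named in the gas phase in 198 pairs: in the conductor-like model of toluene the same member is lower in 190, the other in none, and the call is too close in 8; that count includes this pair.

For one more pair from the class, estimate the difference in the conductor-like model of toluene by the one in the gas phase; eight times out of ten the two lie within 0.7 kcal/mol; the lower member stays the lower in 190 of 198 pairs that can be ranked; one reaction energy alone shifts by 5.8 kcal/mol in the median, at least double the 0.4 kcal/mol of a difference; what is measured is the change of medium, not the error of the continuum model.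

This pair's own difference changes by 1.1 kcal/mol between the two settings, outside the rule's 0.7 kcal/mol; the difluoromethyl member stays the lower member, in the gas phase and in the conductor-like model of toluene.

How often such an estimate holds was counted on some computed cases of the class; for further cases it may hold less often.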